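`C/[N:7]=[C:4](\C(F)(F)F)[CH-:8][N+:2]#[C:5]C(F)(F)F`

Look at the two ends that meet: C5 carries a trifluoromethyl group, N7 carries a methyl group, and C4, the neighbour of N7, carries a second trifluoromethyl group, as you can read from the reaction: `C/[N:7]=[C:4](\C(F)(F)F)[CH-:8][N+:2]#[C:5]C(F)(F)F>>C[n:7]1[c:4](C(F)(F)F)[cH:8][n:2][c:5]1C(F)(F)F`. The step drawn here, read from left to right, is a ring closure of a C-imidoyl nitrile ylide to an imidazole.

What do you have on the left? An open chain that runs N7, C4, C8, N2, C5. N7 is double-bonded to C4, and C5 is triple-bonded to N2. Where are the formal charges? You find a plus on N2 and a minus on C8, the carbon with one hydrogen, so the molecule as a whole is neutral.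

And on the right? An imidazole with no formal charge on any atom, its five-membered ring made of those same five atoms.

Which bond is new? C5-N7 forms, and this one bond closes the ring. Which bond is gone? None: the drawing has no bond that breaks. Now write the ring with alternating double bonds, and look at what that does to the chain. C8-C4 rises to a double bond. C4-N7 drops to a single bond. C5-N2, triple on the left, is double on the right.

Energies, geometries and harmonic frequencies alike come from B3LYP-D3(BJ)/def2-SVP, gas phase; a reaction energy here is the product side's energy less the reactant side's, taken between the reactant and the product, each at its lowest located minimum; in this class one molecule becomes another; each species counts as an ideal gas at 1 atm, 298.15 K; what is called the entropy term is minus the temperature times the change of entropy: plus where entropy is lost, minus where it is gained. The correction of this step is +5.0 kcal/mol: its reaction energy is -67.8 kcal/mol in electronic energy and -62.8 kcal/mol in free energy. Of this correction +1.9 kcal/mol is zero-point energy and thermal enthalpy and +3.1 kcal/mol the entropy term. Class aside, over 17,607 computed steps in which one molecule becomes another, none larger than 26 non-hydrogen atoms, the corrections have +0.1 kcal/mol as their median, and four in five of them lie from -1.6 kcal/mol to +3.1 kcal/mol; so the rule by the count of molecules reads, for a step of no known class: its electronic reaction energy unchanged, with 3.0 kcal/mol as the margin. In this one class 77 steps are counted: median correction +4.9 kcal/mol, four fifths of them between +3.8 kcal/mol and +5.8 kcal/mol; this step's own correction lies inside that range. The class's own rule puts the reaction energy in free energy of a further step of the class at its electronic reaction energy plus 4.9 kcal/mol, margin 1.1 kcal/mol, and at least four in five of the counted corrections lie that near the median; both margins are on the correction between the two kinds of energy, neither on the level's own error. Worked on this step, the rule by the count of molecules keeps -67.8 kcal/mol; the calculation has -62.8 kcal/mol; the two lie 5.0 kcal/mol apart, outside the count's margin of 3.0 kcal/mol. Worked with the class's median, -67.8 kcal/mol plus 4.9 kcal/mol comes to -62.9 kcal/mol, which lies 0.1 kcal/mol from the computed -62.8 kcal/mol, inside the class's margin of 1.1 kcal/mol; here the class's rule comes nearer.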